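A: The bonds to account for stand in this drawing: `C[C:9]1(C)[CH2:5][C:3](=O)[N:6]1c1ccc([N+](=O)[O-])cc1>>C[C:9](C)=[CH2:5].O=[N+]([O-])c1ccc([N:6]=[C:3]=O)cc1`. C5-C3 breaks and C9-N6 breaks. N6-C3 rises to a double bond, and C5-C9 rises to a double bond. The reactant holds a four-membered ring. C9 carries two methyl groups, and the nitrophenyl group stands on N6. On the right of the arrow, C5 and C9 belong to one molecule, while N6 and C3 belong to the other, which keeps the nitrophenyl group. The step drawn here, read from left to right, is a [2+2] cycloreversion of a beta-lactam to an alkene and an isocyanate.

B: How high is the barrier for that? And since one saddle point can be quoted in several ways, which number do you mean, and where do the others stand beside it?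

A: Let us begin with the bare electronic energy. Before any number, the setting, unless another is named: electronic energy, ωB97M-V/def2-TZVP//B3LYP-D3(BJ)/def2-SVP, the gas phase, with a barrier measured from the reactant at its lowest located minimum. The saddle point stands at a 49.6 kcal/mol barrier at ωB97M-V/def2-TZVP//B3LYP-D3(BJ)/def2-SVP in the gas phase, in electronic energy, above the reactant at its lowest located minimum.

B: That treats the nuclei as motionless. What comes out once the zero-point energy is counted?

A: With that term, the calculation has a 46.2 kcal/mol barrier at ωB97M-V/def2-TZVP//B3LYP-D3(BJ)/def2-SVP in the gas phase, in electronic energy with zero-point energy, above the reactant at its lowest located minimum.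

B: And the enthalpy? What exactly is that quantity here?

A: The enthalpy of activation is the heat content of the saddle point minus that of the reactant, which is the electronic energy with the zero-point and thermal terms included. Next in line comes a 46.9 kcal/mol barrier at ωB97M-V/def2-TZVP//B3LYP-D3(BJ)/def2-SVP in the gas phase, in enthalpy, above the reactant at its lowest located minimum.

B: Now the free energy. What does the harmonic treatment give, for each standard state?

A: The harmonic treatment gives a 43.2 kcal/mol barrier at ωB97M-V/def2-TZVP//B3LYP-D3(BJ)/def2-SVP in the gas phase, in free energy (harmonic, 1 atm), above the reactant at its lowest located minimum. Changing the standard state, we read a 43.2 kcal/mol barrier at ωB97M-V/def2-TZVP//B3LYP-D3(BJ)/def2-SVP in the gas phase, in free energy (harmonic, 1 M), above the reactant at its lowest located minimum.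

B: And with the low modes handled another way?

A: That treatment brings a 44.6 kcal/mol barrier at ωB97M-V/def2-TZVP//B3LYP-D3(BJ)/def2-SVP in the gas phase, in free energy (low modes after Grimme, 1 atm), above the reactant at its lowest located minimum. With its other standard state, the computed figure is a 44.6 kcal/mol barrier at ωB97M-V/def2-TZVP//B3LYP-D3(BJ)/def2-SVP in the gas phase, in free energy (low modes after Grimme, 1 M), above the reactant at its lowest located minimum.

B: Where does the step lead, once both molecules have formed?

A: The path shows a reaction energy of 17.9 kcal/mol at B3LYP-D3(BJ)/def2-SVP in the gas phase, in electronic energy, between the minima at the two ends of the path. The step has a reaction energy of 19.1 kcal/mol at ωB97M-V/def2-TZVP//B3LYP-D3(BJ)/def2-SVP in the gas phase, in electronic energy, between the minima at the two ends of the path.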